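`CC[S:1][O:9][CH2:8][C:3]#[C:6]C(OC)OC`

C6-S1 has to form and C8-O9 has to break. Those are the two drawn changes, and I hold on to them. The step as drawn: `CC[S:1][O:9][CH2:8][C:3]#[C:6]C(OC)OC>>CC[S@@:1](=[O:9])[C:6](C(OC)OC)=[C:3]=[CH2:8]`. The step drawn here, read from left to right, is a [2,3]-sigmatropic rearrangement of a propargylic sulfenate to an allenyl sulfoxide.

Now I read the left side, atom by atom. S1 carries the ethyl group and is joined to O9. O9 is joined to the methylene carbon C8. C8 is joined to C3. C3 and C6 share the triple bond. C6 carries the carbon with the two methoxy groups.

Now the right side. S1 holds the ethyl group, O9 and C6. O9 is bonded to S1 alone. C6, C3 and C8 stand in a row, joined by two double bonds. So C3-C8 rises to a double bond. O9-S1 rises to a double bond. C6-C3 is triple on the left and double on the right. That settles the bookkeeping, and I move on.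

At the saddle point the reacting atoms form a ring of five atoms: S1, O9, C8, C3 and C6. The saddle point and the minima on both sides were optimised at B3LYP-D3(BJ)/def2-SVP. Every other level I use is a single point on those geometries.

Three things are open. How high is the barrier? Does the product lie above the reactant or below it? How far do these two numbers differ from level to level?

Unless the sentence names something else, read every energy as electronic energy at B3LYP-D3(BJ)/def2-SVP in the gas phase and every barrier as measured from the reactant at its lowest located minimum.

I begin at the geometry's own level. The calculation gives a 19.3 kcal/mol barrier above the reactant at its lowest located minimum, in electronic energy at B3LYP-D3(BJ)/def2-SVP in the gas phase. For the two ends I write down a reaction energy of 3.7 kcal/mol between the reactant and the product, each at its lowest located minimum, in electronic energy at B3LYP-D3(BJ)/def2-SVP in the gas phase.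

Now I keep the structures and change the level. I take B3LYP/6-31G(d) next. On these structures I get a 21.3 kcal/mol barrier above the reactant at its lowest located minimum, in electronic energy at B3LYP/6-31G(d)//B3LYP-D3(BJ)/def2-SVP in the gas phase. From B3LYP-D3(BJ)/def2-SVP to B3LYP/6-31G(d)//B3LYP-D3(BJ)/def2-SVP the barrier, counted from the reactant at its lowest located minimum, rises by 2.0 kcal/mol; both barriers are in electronic energy in the gas phase. The two ends come to a reaction energy of 4.0 kcal/mol between the reactant and the product, each at its lowest located minimum, in electronic energy at B3LYP/6-31G(d)//B3LYP-D3(BJ)/def2-SVP in the gas phase.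

On to PBE0-D3(BJ)/def2-TZVP. I note a 12.7 kcal/mol barrier above the reactant at its lowest located minimum, in electronic energy at PBE0-D3(BJ)/def2-TZVP//B3LYP-D3(BJ)/def2-SVP in the gas phase. From B3LYP-D3(BJ)/def2-SVP to PBE0-D3(BJ)/def2-TZVP//B3LYP-D3(BJ)/def2-SVP the barrier, counted from the reactant at its lowest located minimum, falls by 6.6 kcal/mol; both barriers are in electronic energy in the gas phase. For the ends I note a reaction energy of -8.3 kcal/mol between the reactant and the product, each at its lowest located minimum, in electronic energy at PBE0-D3(BJ)/def2-TZVP//B3LYP-D3(BJ)/def2-SVP in the gas phase.

One level remains, ωB97X-D/def2-TZVP. Here I write down an 18.2 kcal/mol barrier above the reactant at its lowest located minimum, in electronic energy at ωB97X-D/def2-TZVP//B3LYP-D3(BJ)/def2-SVP in the gas phase. From B3LYP-D3(BJ)/def2-SVP to ωB97X-D/def2-TZVP//B3LYP-D3(BJ)/def2-SVP the barrier, counted from the reactant at its lowest located minimum, falls by 1.1 kcal/mol; both barriers are in electronic energy in the gas phase. The ends close the account with a reaction energy of -5.3 kcal/mol between the reactant and the product, each at its lowest located minimum, in electronic energy at ωB97X-D/def2-TZVP//B3LYP-D3(BJ)/def2-SVP in the gas phase.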